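In the reaction `C[SiH:3](C)[CH2:1]/[CH:8]=[CH:5]/c1cccc(Cl)c1>>C[SiH:3](C)[C@@H:5](c1cccc(Cl)c1)[CH:8]=[CH2:1]`, Si3-C5 forms and Si3-C1 breaks. The step drawn here, read from left to right, is a 1,3-silyl shift of an allylsilane.

The reactant is a silane in which Si3 carries two methyl groups, one hydrogen and the methylene carbon C1. C1 is joined by a single bond to C8, and C8 by a double bond to C5, with C1 and the aryl group drawn trans across that double bond. C8 and C5 each bear one hydrogen. The aryl group on C5 is a phenyl group with a chlorine atom at a meta position, and neither the chlorine atom nor any ring carbon takes part in a bond that changes. The two methyl groups and the hydrogen on Si3 stay on silicon, and every carbon keeps the hydrogens it has as drawn. All atoms carry zero formal charge on both sides, and reactant and product are isomers.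

One bond breaks and one forms: Si3-C1 breaks, and Si3-C5 forms, at the opposite end of the three-carbon chain C1, C8, C5. Along that chain, C1-C8 rises to a double bond and C8-C5 drops to a single bond. New in the product are a terminal methylene carbon C1, doubly bonded to C8, and a saturated C5 that bears Si3, one hydrogen, the aryl group and C8. This C5 is a stereocentre, drawn with one configuration.

B3LYP-D3(BJ)/def2-SVP, gas phase, for energies, geometries and harmonic frequencies alike; in this class one molecule passes through the saddle point, and both barriers count from the reactant at its lowest located minimum. Zero-point energy is what a molecule's vibrations keep at absolute zero; a barrier takes in its change from starting point to saddle point. In electronic energy 47.6 kcal/mol, with zero-point energy 46.5 kcal/mol: this reaction's correction comes to -1.1 kcal/mol. In the 145 reactions counted for this class the median correction is -1.1 kcal/mol, four in five from -1.3 kcal/mol to -0.9 kcal/mol. What to try on a further reaction of the class: take off 1.1 kcal/mol, allow a margin of 0.2 kcal/mol; at least four cases in five stayed inside that. Here: 47.6 kcal/mol less 1.1 kcal/mol leaves 46.5 kcal/mol, against 46.5 kcal/mol computed: 0.0 kcal/mol apart, inside the margin.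

How often such an estimate holds was counted on some computed cases of the class; for further cases it may hold less often.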